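Read from the structures alone, the reaction `COc1ccc([N@@+:4](C)([CH2:3][C:9]#[CH:2])[O-:7])cc1>>COc1ccc([N:4](C)[O:7][CH:2]=[C:9]=[CH2:3])cc1` has its reacting atoms on a positively charged nitrogen, N4, and on the negatively charged oxygen, O7, bonded to it.

As drawn, from left to right, this step is a [2,3] shift of propargylamine N-oxides to O-allenyl hydroxylamines.

Four different groups sit on N4 in the reactant: O7, a methyl group, a para-methoxyphenyl ring and the methylene carbon C3 of the propargyl chain, and the drawing fixes one configuration at this nitrogen. C3 carries two hydrogens and is joined to C9, which has no hydrogen. C9 is joined in turn to the terminal alkyne carbon C2, which carries one hydrogen. One bond forms and one breaks: C2-O7 forms and C3-N4 breaks. Along the carbon chain, C2-C9, drawn triple in the reactant, is drawn double in the product, and C9-C3 rises to a double bond. Neither formal charge remains in `[CH2:3]=[C:9]=[CH:2][O:7][N:4](C)c1ccc(OC)cc1`: N4 now bears three groups, O7 links it to C2, and C3 closes the new allene as a terminal methylene.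

Counted from the reactant at its lowest located minimum: electronic energies, gas phase, geometries from B3LYP-D3(BJ)/def2-SVP throughout.

13.0 kcal/mol at B3LYP/def2-SVP, 13.1 kcal/mol at B3LYP-D3(BJ)/def2-SVP: this step's barrier moves by +0.1 kcal/mol between the two.

That move has a median of 0.0 kcal/mol in its class (36 steps computed alike) and runs from -1.3 kcal/mol to +0.3 kcal/mol in eight of ten: this step lies inside that span.

The class's median move, 0.0 kcal/mol, is slight, and the allowance is what counts; take the barrier at B3LYP/def2-SVP of a next step computed alike and add the median of its class; the barrier at B3LYP-D3(BJ)/def2-SVP should lie within 1.3 kcal/mol of that: the sum lay that near in eight of ten or more of the steps counted.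

Taken as it is, this step's barrier at B3LYP/def2-SVP misses the one at B3LYP-D3(BJ)/def2-SVP by 0.1 kcal/mol; the class's median added gives a sum of 13.0 kcal/mol, 0.1 kcal/mol away: within the allowance.

The 36 steps counted include this step. On the same geometries the more reliable ωB97M-V/def2-TZVP gives this step a barrier of 23.5 kcal/mol.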